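`C[n:9]1[n:4][n:8][c:1](-c2ccccc2C=O)[n:3]1`

Start with two bonds, C1-N8 and N9-N4, and find them in the step on the board: `C[n:9]1[n:4][n:8][c:1](-c2ccccc2C=O)[n:3]1>>C[N-:9][N+:3]#[C:1]c1ccccc1C=O.[N:4]#[N:8]`. The step drawn here, read from left to right, is a loss of dinitrogen from a 2-substituted tetrazole to a nitrile imine.

What stands on the left? One molecule, built on a five-membered ring of four nitrogens and one carbon: `C[n:9]1[n:4][n:8][c:1](-c2ccccc2C=O)[n:3]1`. And on the right? Two molecules, an open chain `C[N-:9][N+:3]#[C:1]c1ccccc1C=O` and dinitrogen, `[N:4]#[N:8]`. Which bonds are gone on the product side? C1-N8 breaks, and N9-N4 breaks. Those two cuts free N4 and N8 from the ring as one molecule of their own, and you find N4-N8 drawn as a triple bond there. Which bonds are new? Between atoms that stood apart on the left, none: every bonded pair on the right was bonded already. What remains of the ring is a chain running C1, N3, N9, and you read C1-N3 as a triple bond in it. Does the drawing carry charges? On the left it has none; on the right N3 bears a formal plus and N9 a formal minus. What sits at the ends of that chain? N9 bears a methyl group. C1 bears a benzene ring, and that ring carries an aldehyde group on the carbon next to the one joined to C1.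

A single level serves throughout, B3LYP-D3(BJ)/def2-SVP in the gas phase, for geometries and harmonic frequencies too; in this class one molecule becomes two; both reaction energies are differences between the separate, relaxed molecules of the two sides, product side less reactant side; each species counts as an ideal gas at 1 atm, 298.15 K. The electronic reaction energy of this step, 22.6 kcal/mol, becomes 6.1 kcal/mol in free energy: the correction amounts to -16.5 kcal/mol. One molecule ends as two, so vibration has turned into free motion: the entropy term alone comes to -12.8 kcal/mol; the remaining -3.7 kcal/mol of the correction comes from zero-point energy and thermal enthalpy. Class aside, over 8,144 computed steps in which one molecule becomes two, none larger than 24 non-hydrogen atoms, the corrections centre on a median of -15.1 kcal/mol, with four in five between -17.1 kcal/mol and -13.3 kcal/mol; so a step of no known class is estimated by its electronic reaction energy less 15.1 kcal/mol, with 2.0 kcal/mol as the margin. That margin comes from the steps counted, most of which lose a small molecule, and does not hold for every class: many steps that split a molecule take off about 18 kcal/mol. In this class by itself 274 steps are counted: a median correction of -16.5 kcal/mol, with four in five from -17.2 kcal/mol to -15.7 kcal/mol; this step lies inside that range. The class's rule gives a further step's reaction energy in free energy as its electronic reaction energy less 16.5 kcal/mol, give or take 0.8 kcal/mol, as far as that range reaches from the median; such a margin covers the correction alone and says nothing of how accurate either reaction energy is. Here the rule by the count of molecules yields 7.5 kcal/mol and the calculation 6.1 kcal/mol: a gap of 1.4 kcal/mol, inside that rule's margin of 2.0 kcal/mol. With the class's median, 22.6 kcal/mol less 16.5 kcal/mol, the estimate for this step, 6.1 kcal/mol, meets the computed value to the tenth; the nearer estimate is the class's.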